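What happens to the barrier and the transition state of this ring closure when the fluorine on the aldehyde gives way to a dimethylcarbamoyl group?

Start with the drawings, before any energy. The diene is `[CH2:5]=[CH:3][C:8](=[CH2:1])C` in both reactions. Its methyl group sits on C8, one of the two inner carbons, and C1 and C5 are the two methylene ends. The partner is an aldehyde, `[O:7]=[CH:9]CF` in the fluoro member and `CN(C)C(=O)C[CH:9]=[O:7]` in the dimethylcarbamoyl member. In each, the aldehyde carbon C9 carries O7, a hydrogen and a methylene carbon. The fluorine, or the carbonyl carbon of the dimethylcarbamoyl group, hangs on that methylene carbon. The change therefore sits on the carbon next to C9, a reacting atom.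

The reaction of the fluoro member, as drawn, is `C[C:8]([CH:3]=[CH2:5])=[CH2:1].FC[CH:9]=[O:7]>>C[C:8]1=[CH:3][CH2:5][C@@H:9](CF)[O:7][CH2:1]1`. Two bonds form: C5-C9 and C1-O7. Read round the product, C1, O7, C9, C5, C3 and C8 make a ring of six atoms. In that ring C3-C8 rises to a double bond. C5-C3 drops to a single bond, C8-C1 drops to a single bond, and C9-O7 drops to a single bond.

From these structures the forecaster reasoned that a fluorine so close to C9 would pull density from the carbonyl and make the aldehyde a better electrophile. The forecaster thought the amide group a mild acceptor tempered by its nitrogen lone pair, and mistakenly took it to be set further from C9, though it hangs on the methylene carbon just as the fluorine does. The forecaster concluded that the fluoro member would have the lower barrier and guessed a figure for the gap.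

The level is ωB97M-V/def2-TZVP//B3LYP-D3(BJ)/def2-SVP in the gas phase, the energies are given in electronic energy and a barrier is counted from the separated molecules, unless something else is named. The blind forecast that the fluoro member would have the lower barrier holds: the barrier in electronic energy above the separated molecules at ωB97M-V/def2-TZVP//B3LYP-D3(BJ)/def2-SVP in the gas phase for the dimethylcarbamoyl member, 26.5 kcal/mol, is higher than that for the fluoro member, 23.9 kcal/mol. On the size of the gap, the blind forecast of 1.5 kcal/mol for the gap by which the fluoro member would lie below the other, both barriers taken in electronic energy above the separated molecules at ωB97M-V/def2-TZVP//B3LYP-D3(BJ)/def2-SVP in the gas phase, came out 1.1 kcal/mol too small, which counts as a hit. Stated from one member to the other, the barrier in electronic energy above the separated molecules at ωB97M-V/def2-TZVP//B3LYP-D3(BJ)/def2-SVP in the gas phase of the fluoro member lies 2.6 kcal/mol below that of the dimethylcarbamoyl member.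

Now look at each transition state, with its six reacting atoms in the endo arrangement. By bond order is meant the Wiberg bond order in the IAO basis, at B3LYP-D3(BJ)/def2-SVP. The bond to ask about next is C5-C9, closing at C9, the carbon beside the changed group. Then comes C1-O7, which closes on the aldehyde oxygen at the methylene end beside C8. Ask of each how long it is and how far it has come, and ask how evenly the two share the work. For both bonds, and for the balance between them, the two members are about the same in the C5-C9 distance, the C1-O7 distance, the mean share of their change in bond order that the two forming bonds have made and the synchronicity, all at the transition state. Along the path as a whole, the transition state is central in both members.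

Then comes the end of the path, where the ring stands closed: the reaction energy in electronic energy between the separate, relaxed molecules of the two sides at ωB97M-V/def2-TZVP//B3LYP-D3(BJ)/def2-SVP in the gas phase for the dimethylcarbamoyl member, -29.3 kcal/mol, is higher than that for the fluoro member, -30.4 kcal/mol. Each barrier has a second value as well, and the barrier in electronic energy above the separated molecules at B3LYP-D3(BJ)/def2-SVP in the gas phase for the fluoro member, 17.4 kcal/mol, is lower than that for the dimethylcarbamoyl member, 20.4 kcal/mol.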